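Here is the problem we put on the board. Take the step `O=C1C[C:1]([CH3:3])=[CH:6][NH:7]1>>O=C1C[C:1](=[CH2:3])[CH:6]=[N:7]1.[H][H]`, in which a five-membered lactam gives up two hydrogen atoms as dihydrogen. How high is the barrier, and how long are the three bonds H3-H7, C3-H3 and N7-H7 at the transition state? For the convention, the level is B97-D3/def2-mSVP in the gas phase and the energies are given in electronic energy, unless something else is named; a barrier is counted from the reactant as the data set optimised it. The energies at B97-D3/def2-mSVP are those of the data set of Grambow, Pattanaik and Green; the set checked that the motion of the imaginary mode fits the bonds that change and reports no path followed down from the saddle point; bond orders, charges and any energy named at B3LYP-D3(BJ)/def2-SVP are ours, on the data set's geometries.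

We read the structures side by side. In the reactant `O=C1C[C:1]([CH3:3])=[CH:6][NH:7]1`, C1 carries a methyl group, C3, and is drawn with a double bond to C6; C6 is bonded to N7, which bears H7 and sits next to the carbonyl carbon. In the products we see `O=C1C[C:1](=[CH2:3])[CH:6]=[N:7]1` and `[H][H]`. The bond C3-H3 breaks, N7-H7 breaks, and H3-H7 forms. Between them, C3-C1 rises to a double bond, C1-C6 drops to a single bond, and C6-N7 rises to a double bond. We count the atoms that take part: H3, C3, C1, C6, N7, H7. That makes a ring of six atoms at the saddle point, closed by the two hydrogens.

Now the questions. How near have the two hydrogens come to each other, and how stretched are their old bonds? For reference the calculation gives C3-H3 at 1.10 Å in the reactant as the data set optimised it and N7-H7 at 1.01 Å. At the saddle point it gives H3-H7 at 1.17 Å and C3-H3 at 1.39 Å and N7-H7 at 1.44 Å at the transition state. The product side shows H3-H7 at 0.75 Å in the products as the data set optimised them together.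

How far has each bond come in bond order? A word on terms: by bond order is meant the Wiberg bond order in the IAO basis, by charge the IAO charge, at B3LYP-D3(BJ)/def2-SVP on the data set's geometries. On the three bonds to hydrogen: H3-H7 stands at 34% of its change in bond order at the transition state, C3-H3 stands at 40% of its change in bond order, and N7-H7 stands at 49% of its change in bond order. Where does that place the saddle point between the two sides? The calculation says that the transition state is central.

What does the carbon and nitrogen backbone look like in the same picture? The calculation gives a C3-C1 bond order of 1.30 at the transition state, a C1-C6 bond order of 1.49 and a C6-N7 bond order of 1.33.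

Is the motion at the saddle point one of hydrogen atoms? The calculation finds a single imaginary frequency of 1899i cm-1.

Then the energy. What does it cost to break two bonds to hydrogen while one new bond forms? The calculation gives a barrier of 102.2 kcal/mol in electronic energy at B97-D3/def2-mSVP in the gas phase (above the reactant as the data set optimised it). And how do the two sides stand to each other? For that we have a reaction energy of 35.6 kcal/mol in electronic energy at B97-D3/def2-mSVP in the gas phase (between the two sides as the data set optimised them). For the way back, the addition of dihydrogen, the calculation gives a reverse barrier of 66.7 kcal/mol in electronic energy at B97-D3/def2-mSVP in the gas phase (above the products as the data set optimised them together, as one complex).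

In short: a barrier of 102.2 kcal/mol in electronic energy at B97-D3/def2-mSVP in the gas phase (above the reactant as the data set optimised it); H3-H7 at 1.17 Å and C3-H3 at 1.39 Å and N7-H7 at 1.44 Å at the transition state.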